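`Cn1[c:6]([C:7](=[O:1])[NH:3][c:4]2cc(Oc3nn4c(cc3)nc(c4)NC(=O)C3CC3)ccc2F)[cH:2]c(C)n1`

A: The part that moves is the bond C7-N3, which joins the carbonyl on the pyrazole ring to the nitrogen bearing the fluorinated aryl ring. `Cn1[c:6]([C:7](=[O:1])[NH:3][c:4]2cc(Oc3nn4c(cc3)nc(c4)NC(=O)C3CC3)ccc2F)[cH:2]c(C)n1`

B: No bond forms or breaks: this is a rotation around the bond from carbon to nitrogen in an N-aryl amide.

A: The pyrazole carries methyl groups, and the far edge of the aryl ring carries an ether link to a fused pair of rings. Which atoms flank O1 across the bond?

B: The side of O1 is held by H3 in the form it leaves and by C4 in the form it reaches.

A: Where do the numbers come from?

B: Geometries and energies were produced by a neural network potential, OrbMol v2.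

A: First the forecast, made from the drawing alone.

B: The forecaster took the start for the less favoured cis-type amide, with the fluorinated ring pressed against the pyrazole and probably twisted out of plane. The end looked like the usual trans-type secondary amide, and the forecaster judged it clearly more stable: the aryl ring could lie almost in the amide plane, an ortho hydrogen could touch O1 weakly, H3 could sit near the fluorine, and the clash between the rings would vanish. The cost of the turn, in that thinking, lay in breaking the overlap between the nitrogen lone pair and the carbonyl. The aryl group already drew on that lone pair and the electron-rich pyrazole gave some density to the carbonyl, so less resonance stood to be lost than in a simple alkyl amide. The strained start, sitting above the end and relieved on twisting, promised a climb well under the one from the stable form. At the transition state the forecaster pictured N3 going pyramidal and C7-N3 stretching as it gave up its double-bond character.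

A: What did the calculation give for the climb?

B: Barriers start from the starting minimum, in gas-phase electronic energy. The path crosses a saddle point 13.7 kcal/mol above the start. The barrier is that of one starting conformer.

A: And the forecast of that climb?

B: The guess for the barrier, 12.0 kcal/mol, proved 1.7 kcal/mol too low.

A: What about the two ends?

B: The step ends 1.7 kcal/mol above its start. The end form faces a return barrier of 12.0 kcal/mol. On end minus start the forecaster named -5.0 kcal/mol, which is 6.7 kcal/mol too low.

A: How does the turn run, atom by atom?

B: The torsion angle O1-C7-N3-H3 is about 0° in the form it leaves, 58° at the saddle and about 165° in the form it reaches. In the form it leaves the dihedral angle O1-C7-N3-C4 is about -160°, at the transition state -69°, in the form it reaches about 0°. At the transition state both groups on N3 lean toward O1, one on each face of the carbonyl plane.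

A: And the axis itself?

B: C7-N3 is 1.38 Å in the form it leaves, 1.45 Å at the transition state and 1.37 Å in the form it reaches. The guess for the axis at the transition state, 1.43 Å, proved 0.02 Å too short.

A: What do the nitrogen and the carbonyl do?

B: In the form it leaves the sum of the three bond angles at N3 is 357°, at the saddle point about 335°, in the form it reaches 359°. C7-O1 goes from 1.22 Å in the form it leaves to 1.20 Å at the saddle point and to 1.21 Å in the form it reaches.

A: Do the neighbouring bonds join in?

B: C6-C7 turns as well on the way. The twist about C6-C7 (zero when flat) goes from about 30° in the form it leaves to about 5° at the saddle and to about 15° in the form it reaches. N3-C4 turns as well on the way.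

A: Was any other saddle point searched for?

B: Just one of the two ways over the top was calculated.

A: What reference stands behind these energies?

B: The potential was built to copy ωB97M-V/def2-TZVPD.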